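Two bonds have to be made in `FC(F)(F)/[C:8]([CH:2]=[CH2:9])=[CH:1]\COC/[CH:4]=[CH:3]/C(F)(F)F>>FC(F)(F)[C:8]1=[CH:2][CH2:9][C@H:3](C(F)(F)F)[C@H:4]2COC[C@@H:1]12`: C9-C3 and C1-C4.

The step drawn here, read from left to right, is an intramolecular Diels-Alder reaction.

What is the molecule on the left? It is an open chain with one ether oxygen at its centre. On one side of the oxygen, a methylene carbon leads to C1, which is double-bonded to C8. C8 is joined to C2, and C2 is double-bonded to the terminal carbon C9. The four carbons C9, C2, C8 and C1 make up the diene. On the other side of the oxygen, a second methylene carbon leads to C4, which is double-bonded to C3. These two carbons make up the dienophile.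

What is the molecule on the right? It is bicyclic. C1, C8, C2, C9, C3 and C4 make up a six-membered carbocycle. A five-membered ring runs from C1 through a methylene carbon, the ether oxygen and the second methylene carbon to C4, and the two rings share C1-C4.

What becomes of the double bonds? Each of C9-C2, C8-C1 and C3-C4 drops to a single bond. C2-C8 rises to a double bond.

What sits at the reacting atoms? C9 is a methylene end. C3 bears a trifluoromethyl group and one hydrogen, and C8 bears a second trifluoromethyl group. C1 and C4 each bear one hydrogen and a methylene carbon of the ether link. In the product, C3, C4 and C1 are stereocentres.

Electronic energies in the gas phase are used throughout; each reaction energy is taken between the reactant and the product, each at its lowest located minimum; both levels are run on one set of geometries, from B3LYP-D3(BJ)/def2-SVP.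

For this step the calculation gives a reaction energy of -44.8 kcal/mol at B3LYP-D3(BJ)/def2-SVP and of -48.1 kcal/mol at ωB97M-V/def2-TZVP: a shift of -3.3 kcal/mol.

Over 360 counted steps of this class, the median shift is -3.7 kcal/mol and eight of ten fall between -4.9 kcal/mol and -2.0 kcal/mol; among those counted, this step lies inside that span.

On a further step of the class, take 3.7 kcal/mol off the value at B3LYP-D3(BJ)/def2-SVP, and the result estimates its reaction energy at ωB97M-V/def2-TZVP, usually to within 1.7 kcal/mol, as far as that span reaches from the median; such a margin covers the move from one level to the other and says nothing of the error left at the second.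

On this step: -44.8 kcal/mol less 3.7 kcal/mol gives -48.5 kcal/mol; at ωB97M-V/def2-TZVP the calculation gives -48.1 kcal/mol, a gap of 0.4 kcal/mol, inside the margin.

How often such an estimate holds was counted on some computed cases of the class; for further cases it may hold less often.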